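`N[C:4](=[NH2+])[NH:6][O-:7].C[CH3:1]`

Two bonds have to be made, C4-C1 and O7-H1, and one has to be broken, C1-H1. All of this is drawn as a single step: `N[C:4](=[NH2+])[NH:6][O-:7].C[CH3:1]>>C[CH2:1][C:4](N)(N)[NH:6][OH:7]`.

What does each partner bring? In `N[C:4](=[NH2+])[NH:6][O-:7]` the carbon C4 carries an amino group, a doubly bonded nitrogen with the positive formal charge, and N6, which in turn holds the negatively charged O7. The other partner is ethane, `C[CH3:1]`, and it gives up H1 from C1.

Where do the pieces end up? In `C[CH2:1][C:4](N)(N)[NH:6][OH:7]` the ethyl carbon C1 is attached to C4, which now bears two amino groups and N6. The former H1 sits on O7, and both formal charges are gone.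

How high is the saddle point of this step, and how does the number depend on the level that is asked? One convention is needed for that: the level is B3LYP-D3(BJ)/def2-SVP in the gas phase and the energies are given in electronic energy, unless something else is named; a barrier is counted from the separated molecules. The saddle point and the minima on both sides were optimised there, and every other level is a single point on those geometries.

What does the geometry's own level give? The calculation finds a 33.5 kcal/mol barrier in electronic energy above the separated molecules at B3LYP-D3(BJ)/def2-SVP in the gas phase.

What do the other levels give? With the same basis set comes a 39.9 kcal/mol barrier in electronic energy above the separated molecules at B3LYP/def2-SVP//B3LYP-D3(BJ)/def2-SVP in the gas phase. Then there is a 37.9 kcal/mol barrier in electronic energy above the separated molecules at M06-2X/def2-TZVP//B3LYP-D3(BJ)/def2-SVP in the gas phase. The remaining single point yields a 37.5 kcal/mol barrier in electronic energy above the separated molecules at ωB97M-V/def2-TZVP//B3LYP-D3(BJ)/def2-SVP in the gas phase.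

How does each of these stand against the geometry's own level? In the order just used, going from B3LYP-D3(BJ)/def2-SVP to B3LYP/def2-SVP//B3LYP-D3(BJ)/def2-SVP, in electronic energy in the gas phase, raises the barrier, counted from the separated molecules, by 6.4 kcal/mol. Next, going from B3LYP-D3(BJ)/def2-SVP to M06-2X/def2-TZVP//B3LYP-D3(BJ)/def2-SVP, in electronic energy in the gas phase, raises the barrier, counted from the separated molecules, by 4.4 kcal/mol. Finally, going from B3LYP-D3(BJ)/def2-SVP to ωB97M-V/def2-TZVP//B3LYP-D3(BJ)/def2-SVP, in electronic energy in the gas phase, raises the barrier, counted from the separated molecules, by 4.0 kcal/mol.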